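What sits on the reacting atoms of `[H]/N=[CH:8]/[CH:2]=[C:9]=N>>[H]/N=[CH:9]\[CH:2]=[C:8]=N`? Each end of a chain of three carbons, C8, C2 and C9, bears an imino group, and C2 carries one hydrogen of its own. In this step a carbon-hydrogen bond forms, a carbon-hydrogen bond breaks, a carbon-carbon single bond becomes a double bond and a carbon-carbon double bond becomes a single bond; the steps of its class, steps that start from one molecule, taken from a public data set and computed anew, all share this pattern of bonds between the same elements. Membership goes by the changing bonds and by which of them share an atom, not by what else the molecule bears; the largest member has 8 non-hydrogen atoms.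

Where does the hydrogen that shifts start? In the reactant `[H]/N=[CH:8]/[CH:2]=[C:9]=N`, H8 sits on C8, which also holds its imino group through a carbon-nitrogen double bond and is joined to C2 by a single bond. C9 bears no hydrogen. It stands between two double bonds, one to C2 and one to the nitrogen of its imino group.

Which bonds change? H8 passes from C8 to C9 across C2: C8-H8 breaks and C9-H8 forms. C8-C2 rises to a double bond, and C2-C9 drops to a single bond. At the saddle point the reacting atoms C8, H8, C9 and C2 form a ring of four atoms.

What is new in the product? In `[H]/N=[CH:9]\[CH:2]=[C:8]=N`, C9 carries the former H8, and the two double bonds in a row now run from C2 through C8 to the nitrogen on C8.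

Electronic energies in the gas phase, barriers from the minimum at the reactant end of the path; both levels on geometries from B3LYP-D3(BJ)/def2-SVP. -0.1 kcal/mol: by so much this step's barrier moves from B3LYP/def2-SVP, 58.4 kcal/mol, to B3LYP-D3(BJ)/def2-SVP, 58.3 kcal/mol. The class's own record, 194 steps computed alike: a median move of -0.1 kcal/mol, eight of ten from -0.6 kcal/mol to +0.3 kcal/mol: this step lies inside that span. In the median the class hardly moves, by -0.1 kcal/mol: what matters is the allowance; for a next step of this class computed alike, add the class's median to its barrier at B3LYP/def2-SVP and allow 0.5 kcal/mol either way for the barrier at B3LYP-D3(BJ)/def2-SVP: in the class itself that held for eight of ten or more of the steps. With nothing added this step's barriers at B3LYP/def2-SVP and at B3LYP-D3(BJ)/def2-SVP lie 0.1 kcal/mol apart; adding the median gives 58.3 kcal/mol and leaves 0.0 kcal/mol: within the allowance. This step is itself among the 194 steps counted.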